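Groups on the reacting atoms, as drawn in `C/[N:1]=[C:3](\O)C[NH:6][CH3:8]>>C[N:1]([C@:3]1(O)C[NH:6]1)[CH3:8]`: N1 carries one methyl group and a double bond to C3, C3 also carries a hydroxyl group and a methylene carbon, and that methylene carbon is joined to N6, which holds one hydrogen and the methyl carbon C8. By its class are meant the steps of two public data sets, computed anew, that share its pattern of bonds formed, broken and changed in order between the same elements. One neutral molecule on each side, no formal charge drawn anywhere, and the left side is an open chain. Along that chain N1 and N6 are separated by two carbons, C3 and the methylene carbon. C8 is the one labelled methyl carbon; the other methyl group, the one on N1, takes part in no bond change. Now the changes. N6-C3 forms, so the chain nitrogen N6 gets attached to the carbon that holds the hydroxyl group. C8-N6 breaks, so N6 gives up its methyl carbon. C8-N1 forms, so that same methyl carbon lands on the other nitrogen. C3-N1 drops to a single bond. New in the product is a three-membered ring of C3, the methylene carbon and N6. C3 is now a ring carbon with four single bonds, drawn with a defined configuration, and it bears the hydroxyl group and N1, which has become a dimethylamino group. N6 is a ring nitrogen with its hydrogen. At the saddle point N1, C3, N6 and C8 form a ring of four atoms. On geometries from B3LYP-D3(BJ)/def2-SVP throughout: electronic energies in the gas phase, with barriers from the minimum at the reactant end of the path. Between M06-2X/def2-TZVP and ωB97M-V/def2-TZVP this step's barrier moves by -1.4 kcal/mol: from 92.5 kcal/mol to 91.1 kcal/mol. The 101 steps of its class computed alike show -0.8 kcal/mol in the median for that change, eight of ten between -1.9 kcal/mol and +0.4 kcal/mol: this step lies inside that span. In eight of ten or more of these steps the class's median, added to the barrier at M06-2X/def2-TZVP, gave the barrier at ωB97M-V/def2-TZVP to within 1.2 kcal/mol: on a next step of the class computed alike allow for that much. On this step itself 92.5 kcal/mol with the median added gives 91.7 kcal/mol, 0.6 kcal/mol from the 91.1 kcal/mol at ωB97M-V/def2-TZVP: within that allowance; taken as it is, the barrier at M06-2X/def2-TZVP misses that at ωB97M-V/def2-TZVP by 1.4 kcal/mol; this step is itself among the 101 steps counted.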